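`Cl[c:5]1o[cH:9][cH:4][cH:7]1.FC(F)[CH:2]=[O:8]`

Chlorine sits on C5 of the furan `Cl[c:5]1[cH:7][cH:4][cH:9]o1`, and hydrogen sits on C9, the other ring carbon bonded to the ring oxygen. The aldehyde `[O:8]=[CH:2]C(F)F` carries a difluoromethyl group on its carbonyl carbon C2, and the aldehyde `O=Cc1ccccc1Cl` carries a 2-chlorophenyl group in that place. The difluoromethyl member is the reaction `Cl[c:5]1o[cH:9][cH:4][cH:7]1.FC(F)[CH:2]=[O:8]>>FC(F)[C@@H:2]1[C@@H:9]2O[C@@:5](Cl)([CH:7]=[CH:4]2)[O:8]1`. Two bonds form, C9-C2 and C5-O8, and C4-C7 rises to a double bond while C2-O8, C4-C9 and C5-C7 drop to single bonds. The one group that varies stands directly on a reacting atom.

From the structures alone, the forecaster reasoned that anything making the carbonyl more electrophilic should bring the barrier down. It reasoned that conjugation given up at the transition state should add to the barrier. The difluoromethyl group was thought to pull electron density through the sigma framework and to leave no conjugation to lose. The 2-chlorophenyl group was expected to be a weaker activator because its ring should lose part of its conjugation with the carbonyl as C2 rehybridizes. The forecaster expected the difluoromethyl member to have the lower barrier, and it guessed a size for the gap.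

What follows is electronic energy at ωB97M-V/def2-TZVP on geometries from B3LYP-D3(BJ)/def2-SVP in the gas phase, with each barrier counted from the separated molecules, wherever nothing else is named. The blind forecast that the difluoromethyl member would have the lower barrier holds: the barrier in electronic energy above the separated molecules at ωB97M-V/def2-TZVP//B3LYP-D3(BJ)/def2-SVP in the gas phase for the difluoromethyl member, 17.1 kcal/mol, is lower than that for the 2-chlorophenyl member, 21.5 kcal/mol. On the size of the gap, the blind forecast of 4.0 kcal/mol for the gap by which the difluoromethyl member would lie below the other, both barriers taken in electronic energy above the separated molecules at ωB97M-V/def2-TZVP//B3LYP-D3(BJ)/def2-SVP in the gas phase, came out 0.4 kcal/mol too small, which counts as a hit.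

Counted directly between the two members, the barrier in electronic energy above the separated molecules at ωB97M-V/def2-TZVP//B3LYP-D3(BJ)/def2-SVP in the gas phase of the difluoromethyl member lies 4.4 kcal/mol below that of the 2-chlorophenyl member. Beside that figure, the barrier in electronic energy above the separated molecules at B3LYP-D3(BJ)/def2-SVP in the gas phase for the difluoromethyl member, 14.7 kcal/mol, is lower than that for the 2-chlorophenyl member, 20.9 kcal/mol.

For the transition states, by bond order is meant the Wiberg bond order in the IAO basis, by charge the IAO charge, at B3LYP-D3(BJ)/def2-SVP. The group stands on C2. The bond to ask about next is the one that forms at that atom, C9-C2. The saddle points have C9-C2 measuring 1.85 Å at the transition state of the difluoromethyl member and C9-C2 measuring 1.88 Å at the transition state of the 2-chlorophenyl member. Across the ring lies the other new bond, C5-O8. There, C5-O8 at the transition state of the difluoromethyl member, 2.08 Å, is longer than that bond at the transition state of the 2-chlorophenyl member, 1.98 Å. Within the difluoromethyl member, at the transition state of the difluoromethyl member, C5-O8 is less advanced than C9-C2. Seen along the path, the transition state is central in both members. For the reacting atoms, the two members are about the same in the charge on C9, the charge on C5, the charge on C2 and the charge on O8, all at the transition state. At the end of the step, the reaction energy in electronic energy between the separate, relaxed molecules of the two sides at ωB97M-V/def2-TZVP//B3LYP-D3(BJ)/def2-SVP in the gas phase for the 2-chlorophenyl member, -1.5 kcal/mol, is higher than that for the difluoromethyl member, -7.2 kcal/mol.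

Does the C5-O8 distance at the transition state go along with the barrier in this pair?

In this pair the lower barrier in electronic energy above the separated molecules at ωB97M-V/def2-TZVP//B3LYP-D3(BJ)/def2-SVP in the gas phase goes with the longer C5-O8 distance at the transition state.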